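`COC(=O)c1ccc([C@@H:6]2[CH:2]=[CH:7][S:4]2)cc1`

On C6 of `COC(=O)c1ccc([C@@H:6]2[CH:2]=[CH:7][S:4]2)cc1>>COC(=O)c1ccc(/[CH:6]=[CH:2]/[CH:7]=[S:4])cc1` sits a benzene ring whose para position bears the methyl ester group; C6 also carries one hydrogen, C2 and C7 carry one hydrogen each, and S4 bears no substituent.

The step drawn here, read from left to right, is a four-electron ring opening of a 2H-thiete.

The reactant `COC(=O)c1ccc([C@@H:6]2[CH:2]=[CH:7][S:4]2)cc1` is a four-membered ring of C6, C2, C7 and S4, with a double bond between C2 and C7 and with S4 joined by single bonds to C6 and C7. C6 is its one stereocentre, drawn with a defined configuration. The product `COC(=O)c1ccc(/[CH:6]=[CH:2]/[CH:7]=[S:4])cc1` is an open chain, an unsaturated thioaldehyde with the benzene ring at one end and S4 at the other. S4-C6 breaks. No new pair of atoms is joined. C2-C6 rises to a double bond, drawn trans, and S4-C7 rises to a double bond, while C7-C2 drops to a single bond. In the product, C6 is no longer a stereocentre, and the ester-bearing ring stands directly on the new double bond at C6. C7 keeps its hydrogen and holds S4 as the terminal atom of the chain.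

All energies are electronic energies in the gas phase; both levels are run on one set of geometries, from B3LYP-D3(BJ)/def2-SVP; each reaction energy is taken between the reactant and the product, each at its lowest located minimum.

From M06-2X/def2-TZVP to ωB97M-V/def2-TZVP this step's reaction energy goes from -8.6 kcal/mol to -6.6 kcal/mol: a shift of +2.0 kcal/mol.

Within the class, over 106 counted steps, shifts run from +0.6 kcal/mol to +2.1 kcal/mol in eight cases of ten, with a median of +1.4 kcal/mol; this step is among those counted and lies inside that span.

For a further step of this class, its reaction energy at M06-2X/def2-TZVP plus 1.4 kcal/mol stands for the one at ωB97M-V/def2-TZVP, usually to within 0.8 kcal/mol, that span's farthest reach from its median; that margin is on the change of level alone; a margin of more than half the median (0.8 kcal/mol on 1.4 kcal/mol) leaves the sign of the shift settled in eight cases of ten and its size open between +0.6 kcal/mol and +2.1 kcal/mol: what carries over is which way, not how far.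

On this step: -8.6 kcal/mol plus 1.4 kcal/mol gives -7.2 kcal/mol; at ωB97M-V/def2-TZVP the calculation gives -6.6 kcal/mol; the two values lie 0.6 kcal/mol apart, inside the margin; without the median shift the two values lie 2.0 kcal/mol apart.

How often such an estimate holds was counted on some computed cases of the class; for further cases it may hold less often.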